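`[F:8][C:6][F:1].CC(C)(c1ccccc1)[C:3]#[CH:5]>>CC(C)(c1ccccc1)[C:3]1=[CH:5][C:6]1([F:8])[F:1]`

`[F:8][C:6][F:1].CC(C)(Br)[C:3]#[CH:5]>>CC(C)(Br)[C:3]1=[CH:5][C:6]1([F:8])[F:1]`

The two reactions shown share their class: either one, taken from left to right as drawn, is an addition of a singlet carbene to an alkyne (a cyclopropene forms).

One group separates the phenyl member from the bromo member: a phenyl ring in the phenyl member, a bromine atom in the bromo member. Note to self, keep the atoms straight. The left-hand side of each reaction holds two separate molecules. One is difluorocarbene, with C6 as its carbon, carrying F8 and F1. The other is a terminal alkyne, with C5 as the end carbon, bearing the hydrogen, and C3 as the inner alkyne carbon. C3 is bonded to a carbon that holds two methyl groups and the changed group. The right-hand side of each reaction holds one molecule, a cyclopropene. Its ring has three members. Same bond changes in both members, so once for both: C6-C5 and C6-C3 are the new bonds, and they close the ring. C5-C3 drops to a double bond, from the triple bond of the alkyne. That third bond between C5 and C3 is what is gone. The changed group stands on no atom whose bonds change, and next to none: on both sides, one carbon lies between it and C3.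

The same structures, those optimised in the gas phase, are used in both media; lower means more negative or less positive, and a lower member is named only where the two differ by more than 1.0 kcal/mol; both reaction energies are defined alike: the difference between the separate, relaxed molecules of the two sides, with the left-hand side subtracted; neither the kind of energy nor the level changes: each number is an electronic reaction energy at B3LYP-D3(BJ)/def2-SVP.

The reaction energies in the gas phase are -58.6 kcal/mol (the phenyl member) and -57.8 kcal/mol (the bromo member): a difference of 0.8 kcal/mol, too close to call.

For the reaction energy in a conductor-like polarizable continuum model of acetonitrile the calculation returns -58.2 kcal/mol for the phenyl member and -57.1 kcal/mol for the bromo member; the difference comes to 1.1 kcal/mol, and the lower value belongs to the phenyl member.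

Run the bromo member's reaction forwards and the phenyl member's backwards, on paper: the energy of that exchange is the bromo member's reaction energy less the phenyl member's.

Between the gas phase and the conductor-like model of acetonitrile the shifts in reaction energy are +0.4 kcal/mol for the phenyl member, +0.7 kcal/mol for the bromo member; the difference reads +0.8 kcal/mol in the gas phase and +1.1 kcal/mol in the conductor-like model of acetonitrile and so changes by 0.3 kcal/mol.

For 249 counted pairs from 147 reactions of the class, the median shift of a reaction energy is 0.4 kcal/mol in size, the median change of a difference 0.3 kcal/mol; eight in ten differences change by 0.8 kcal/mol or less; of 101 pairs with a lower member in the gas phase, that member is still the lower in the conductor-like model of acetonitrile in 77, the other one in none, and the call is too close in 24; this pair is one of the pairs counted for the class.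

If a pair is a new one of this class, the difference in the gas phase is kept as the estimate in the conductor-like model of acetonitrile, with 0.8 kcal/mol either way covering eight cases out of ten; in 77 of the 101 ranked pairs the lower member stays the same; a difference changes by 0.3 kcal/mol in the median, a reaction energy on its own shifts by 0.4 kcal/mol: more, though not twice as much; the counts compare one setting with the other and give no verdict on the continuum model.

Carried over unchanged, this pair's difference would be off by 0.3 kcal/mol, within the 0.8 kcal/mol allowed; the call is too close in the gas phase; in the conductor-like model of acetonitrile the lower reaction energy belongs to the phenyl member.

How often such an estimate holds was counted on some computed cases of the class; for further cases it may hold less often.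

B3LYP-D3(BJ)/def2-SVP puts the gas-phase reaction energies too low: on the same geometries ωB97M-V/def2-TZVP gives -51.0 kcal/mol for the phenyl member and -51.7 kcal/mol for the bromo member. In acetonitrile, by the same solvent shifts as above, they become -50.6 kcal/mol for the phenyl member and -51.0 kcal/mol for the bromo member, so there the two reaction energies are too close to rank.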